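`O=[C:5]1[CH2:3][C@:8](c2ccco2)(C(F)(F)F)[O:4]1`

What does it take for this lactone to split into carbon dioxide and an alkene, and how high is the barrier?

Four bonds need our attention, and we name them by their labels: C3-C5, C8-O4, C3-C8 and O4-C5. Write the reaction down with those labels on it: `O=[C:5]1[CH2:3][C@:8](c2ccco2)(C(F)(F)F)[O:4]1>>O=[C:5]=[O:4].FC(F)(F)[C:8](c1ccco1)=[CH2:3]`.

Take the left side. The reactant `O=[C:5]1[CH2:3][C@:8](c2ccco2)(C(F)(F)F)[O:4]1` is a beta-lactone, a four-membered ring built from C5, C3, C8 and O4. C5 is the carbonyl carbon, and its carbonyl oxygen stands outside the ring and carries no label. C3 is a methylene group between C5 and C8. C8 holds the trifluoromethyl group and a furan ring, and it is the stereocentre of the molecule. O4 links C8 back to C5.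

Now the right side. No new pair of atoms has to be joined: C3 and C8 are neighbours on the left, and so are O4 and C5. C3-C5 breaks, and C8-O4 breaks. These two bonds share no atom, so the ring falls into two fragments. One fragment holds C5, O4 and the carbonyl oxygen, and O4-C5 rises to a double bond. That fragment is carbon dioxide, `O=C=O`. The other fragment holds C3 and C8, and C3-C8 rises to a double bond. That fragment is the alkene `[CH2:3]=[C:8](c1ccco1)C(F)(F)F`, with C3 as its methylene end and C8 still holding the trifluoromethyl group and the furan ring. C8 has three neighbours there, and the stereocentre is gone. No hydrogen changes place, and the furan ring is drawn alike on both sides.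

All of this belongs to one step. How high is its barrier?

No structure was relaxed in a solvent: each number there rests on single points at the gas-phase geometries and is set against the gas phase; energies are electronic, at B3LYP-D3(BJ)/def2-SVP, the barrier counted from the minimum at the reactant end of the path; 0.5 kcal/mol or less counts as about the same. The calculation finds a barrier of 29.5 kcal/mol in the gas phase. The conductor-like model lowers the barrier by 7.0 kcal/mol in acetonitrile and lowers it by 3.4 kcal/mol in toluene. SMD lowers the barrier by 6.1 kcal/mol in acetonitrile and lowers it by 2.9 kcal/mol in toluene. For acetonitrile SMD leaves the barrier 0.9 kcal/mol above the conductor-like model's, the larger of the two gaps between the models. The charges are IAO charges. The labelled atoms are the four ring atoms as drawn, C3 the methylene carbon, C5 the carbonyl carbon, C8 the carbon bearing the trifluoromethyl group and the furan ring, and O4 the ring oxygen, and at them C3-C5 and C8-O4 break and C3-C8 and O4-C5 rise to double bonds. At the transition state the labelled atoms bear 0.20 e more charge, signs aside, than at the reactant end of the path. Of every 100 steps computed alike whose labelled atoms bear over 0.10 e more charge, signs aside, at the transition state, acetonitrile in the conductor-like model lowers the barrier in 64, leaves it about the same in 20 and raises it in 16: this step is one of the 64 with the lower barrier; in SMD acetonitrile lowers this step's barrier. This step's gas-phase barrier is better taken from ωB97M-V/def2-TZVP, which on the same geometries gives 39.0 kcal/mol.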